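I start at the reactant end, with every bond still as drawn. One partner is `COc1ccc([C:1]#[N+:2][CH2-:4])cc1`. It has a carbon, C1, triply bonded to a positively charged N2, and N2 carries a methylene carbon, C4, with the negative charge. C1 also holds the ring with the methoxy group. The other partner is `CC(=O)[C:7]#[CH:3]`. Its triple bond runs from C7, which bears the acetyl group, to C3, which bears only a hydrogen.

Now the product, `COc1ccc([C:1]2=[N:2][CH2:4][C:7](C(C)=O)=[CH:3]2)cc1`. I trace the new ring atom by atom: C1, N2, C4, C7, C3, and round to C1 again. That makes a five-membered ring. Two of its links are absent in the reactants. C1-C3 forms. C4-C7 forms. The alkyne bond C3-C7 is drawn as a double bond in the product, and so is the former triple bond C1-N2. The acetyl group stays on C7, next to the methylene carbon.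

I write down what is open. Where on the path does the transition state lie? How high is it? Do the two new bonds change together, or one after the other?

Some conventions, once. For anything on bonding, the charges are IAO charges and the bond orders are of Wiberg's kind, in the IAO basis. For anything on energy, energies are given in electronic energy at B3LYP-D3(BJ)/def2-SVP in the gas phase, unless something else is named, and a barrier is counted from the complex of the two partners.

I walk the path from the reactant side. What I look at is the pair of gaps that must close, the one from C1 to C3 and the one from C4 to C7. 1% into the stretch of the path in which the bonds change, the electronic energy at B3LYP-D3(BJ)/def2-SVP in the gas phase stands at 1.9 kcal/mol above the complex of the two partners; C1-C3 is 2.61 Å long (bond order 0.11), C4-C7 is 3.01 Å long (0.05).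

Next question: where is the top? In the calculation, the transition state comes at 20% of the stretch of the path in which the bonds change. I want the same two gaps there, with the energy beside them. 20% into the stretch of the path in which the bonds change, the electronic energy at B3LYP-D3(BJ)/def2-SVP in the gas phase stands at 2.7 kcal/mol above the complex of the two partners; C1-C3 is 2.36 Å long (bond order 0.23), C4-C7 is 2.80 Å long (0.10). As for its character, judged by how far the bond changes have come, the transition state is early.

So the height is next. The path itself has a barrier in electronic energy above the complex of the two partners at B3LYP-D3(BJ)/def2-SVP in the gas phase that comes to 2.7 kcal/mol. A single-point check on the same geometries yields a barrier in electronic energy above the complex of the two partners at ωB97M-V/def2-TZVP//B3LYP-D3(BJ)/def2-SVP in the gas phase that comes to 5.2 kcal/mol.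

I move on, past the top, toward the ring. The question of sequence is still open. I ask it of each new bond in turn. For the bond at the hydrogen-bearing alkyne carbon, C1-C3 reaches half of its change at 45% of the stretch of the path in which the bonds change. For the bond at the acetyl-bearing carbon, C4-C7 reaches half of its change at 64% of that stretch. Stated as a sequence, along the path C1-C3 changes before C4-C7. Is there a pause in between, a second act? The computed path says that along the path the bonds change in one stage.

One more stop, close to the product end. I look again at the two new ring bonds, and at where the energy now stands. 97% into the stretch of the path in which the bonds change, the electronic energy at B3LYP-D3(BJ)/def2-SVP in the gas phase stands at 68.8 kcal/mol below the complex of the two partners; C1-C3 is 1.55 Å long (bond order 1.04), C4-C7 is 1.61 Å long (0.93).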